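`O=C(C(F)(F)F)[C:7]#[N+:6][S-:2].CCS(=O)(=O)[C:5]#[N:4]`

Two bonds have to be made, C7-N4 and S2-C5, in the reaction `O=C(C(F)(F)F)[C:7]#[N+:6][S-:2].CCS(=O)(=O)[C:5]#[N:4]>>CCS(=O)(=O)[c:5]1[s:2][n:6][c:7](C(=O)C(F)(F)F)[n:4]1`. As drawn, from left to right, this step is a 1,3-dipolar cycloaddition of a nitrile sulfide to a nitrile. In the nitrile sulfide, C7 carries the trifluoroacetyl group and is drawn with a triple bond to N6, which bears the positive formal charge, while S2 at the other end of the chain bears the negative one. In the nitrile, C5 carries the ethylsulfonyl group and is drawn with a triple bond to the terminal N4. Each of the two new bonds joins an end of the nitrile sulfide to an end of the nitrile. C7-N6 and N4-C5 are triple bonds on the left of the reaction and ring bonds on the right. The product is drawn with a five-membered ring and carries no formal charges. In that ring, S2 stands between C5 and N6, and N4 stands between C5 and C7, so C5 ends up bonded to S2 and N4, and C7 to N6 and N4. Both substituents appear unchanged on the right: the trifluoroacetyl group on C7, the ethylsulfonyl group on C5.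

What the drawing leaves open is the energy of the way there, and the place of the saddle point along it. What follows is electronic energy at B3LYP-D3(BJ)/def2-SVP in the gas phase wherever nothing else is named, with each barrier counted from the complex of the two partners. The bond orders are of Wiberg's kind, in the IAO basis and the charges are IAO charges. The atoms to look at are C7 and N4, and S2 and C5: at 1% of the stretch of the path in which the bonds change the electronic energy at B3LYP-D3(BJ)/def2-SVP in the gas phase is 3.0 kcal/mol above the complex of the two partners, with C7-N4 at 2.60 Å (bond order 0.06), S2-C5 at 2.81 Å (0.10). Where does the transition state lie? The transition state comes at 33% of the stretch of the path in which the bonds change. How high is the barrier? The calculation gives a barrier in electronic energy above the complex of the two partners at B3LYP-D3(BJ)/def2-SVP in the gas phase that comes to 5.0 kcal/mol, with a barrier in electronic energy above the complex of the two partners at ωB97M-V/def2-TZVP//B3LYP-D3(BJ)/def2-SVP in the gas phase that comes to 6.5 kcal/mol beside it. How far have the forming bonds come at the transition state? The two forming bonds have made 18% of their change in bond order at the transition state, on average: by that measure (under 40% early, over 60% late) it is early; where it lies on the way, in per cent of the stretch, is another measure. The path has a single stage. The bonds to read are again C7-N4 and S2-C5: at 76% of the stretch of the path in which the bonds change the electronic energy at B3LYP-D3(BJ)/def2-SVP in the gas phase is 20.9 kcal/mol below the complex of the two partners, with C7-N4 at 1.64 Å (bond order 0.90), S2-C5 at 2.09 Å (0.81). At 76% of that stretch the path is not yet at its end: the energy there lies 32.9 kcal/mol above the minimum at the product end of the path. The step comes out with a reaction energy of -53.8 kcal/mol in electronic energy between the minima at the two ends of the path at B3LYP-D3(BJ)/def2-SVP in the gas phase. For steps of this kind the more reliable ωB97M-V/def2-TZVP puts the reaction energy about 8 kcal/mol lower than B3LYP-D3(BJ)/def2-SVP does, which would make it about -62 kcal/mol for this step.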